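Read the groups off the drawing: `CO/[CH:4]=[CH:1]/[CH:9]=[CH2:8].C=C[CH:7]=[O:5]>>C=C[C@H:7]1[C@H:4](OC)[CH:1]=[CH:9][CH2:8][O:5]1`. The step drawn here, read from left to right, is a hetero-Diels-Alder reaction of a diene with a heterodienophile.

On the left stands a four-carbon chain with two double bonds, C4-C1 and C9-C8, joined by the single bond C1-C9. A methoxy group sits on C4, at one end of that chain, and C4 also bears one hydrogen. The other end, C8, is a methylene end with two hydrogens. C1 and C9 each bear one hydrogen. The partner is acrolein, a three-carbon aldehyde. Its carbon-oxygen double bond, C7-O5, is the one that reacts. C7 bears one hydrogen and a vinyl group, and the double bond of that vinyl group stands next to the reacting carbon and stays as drawn through the step. O5 carries no other group.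

Two bonds form: C4-C7 joins carbon to carbon, and C8-O5 joins carbon to oxygen. The end of the chain with the methoxy group meets the aldehyde carbon, and the methylene end meets the aldehyde oxygen. C4-C1 drops to a single bond, C9-C8 drops to a single bond, and C7-O5 drops to a single bond, while C1-C9 rises to a double bond. At the saddle point the reacting atoms form a ring of six atoms, and the transition state is exo.

The product holds a new ring of six atoms, five carbons and one oxygen. In it C4 bears the methoxy group, C7 bears the vinyl group, and O5 links C7 to C8. C4 and C7 are stereocentres as drawn.

On geometries from B3LYP-D3(BJ)/def2-SVP throughout: electronic energies in the gas phase, with barriers from the separated molecules. The barrier of this step: 30.6 kcal/mol at M06-2X/def2-TZVP; 32.1 kcal/mol at ωB97M-V/def2-TZVP; the move, +1.5 kcal/mol. Its class, 638 steps computed alike, has a median of -0.2 kcal/mol for that change, with eight of ten from -1.2 kcal/mol to +0.8 kcal/mol: this step lies over the upper end of that span. Between M06-2X/def2-TZVP and ωB97M-V/def2-TZVP the class's median move is small, -0.2 kcal/mol: on a next step of this class computed alike it is the allowance that counts: 1.0 kcal/mol around the barrier at M06-2X/def2-TZVP with the median added, as in eight of ten or more of these steps. For this step the sum is 30.4 kcal/mol and the barrier at ωB97M-V/def2-TZVP 32.1 kcal/mol: 1.7 kcal/mol apart, outside the allowance.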